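`CC(C)(C)/[C:4](C)=[S+:7]/[O-:3].FC(F)(F)[C:1]#[CH:8]>>CC(C)(C)[C@@:4]1(C)[S:7][O:3][CH:8]=[C:1]1C(F)(F)F`

`C/[C:4](C1CCCC1)=[S+:7]\[O-:3].FC(F)(F)[C:1]#[CH:8]>>C[C@:4]1(C2CCCC2)[S:7][O:3][CH:8]=[C:1]1C(F)(F)F`

As drawn, from left to right, either reaction is a 1,3-dipolar cycloaddition of a sulfine (a thiocarbonyl oxide) to an alkyne.

The two reactions differ in one group: the tert-butyl member carries a tert-butyl group on C4, and the cyclopentyl member carries on that same atom a cyclopentyl group, a saturated ring of five carbons. In each sulfine, a methyl group is the second substituent on C4, a double bond joins C4 to S7, S7 has a positive formal charge, and O3, attached to S7, has a negative formal charge. The partner in both members is a terminal alkyne: C1 bears a trifluoromethyl group, C8 bears a hydrogen, and a triple bond joins the two carbons. In both reactions two bonds form, C4-C1 and O3-C8, and no bond breaks outright. The C4-S7 double bond drops to a single bond. The C1-C8 triple bond becomes a double bond. The changed group stands directly on C4, an atom that gains a bond to C1. Each product is a neutral five-membered ring, running C4, S7, O3, C8, C1, which holds one sulfur, one oxygen and three carbons. In that ring, C4 is a quaternary carbon bonded to the methyl group, the tert-butyl or cyclopentyl group, S7 and C1, while the trifluoromethyl group stays on C1 and the hydrogen on C8.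

The barriers are told in electronic energy, all of them at B3LYP-D3(BJ)/def2-SVP; the two barriers have one kind of zero: the separated molecules; one set of geometries, from the gas phase, serves both media; which barrier is the lower is said only for gaps over 1.0 kcal/mol.

The tert-butyl member's barrier stands at 8.4 kcal/mol and the cyclopentyl member's at 6.2 kcal/mol in the gas phase; between the two lies a gap of 2.2 kcal/mol, the cyclopentyl member being the lower.

In a conductor-like polarizable continuum model of toluene the barrier is 10.5 kcal/mol for the tert-butyl member and 8.2 kcal/mol for the cyclopentyl member; between the two lies a gap of 2.3 kcal/mol, the cyclopentyl member being the lower.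

The tert-butyl member's barrier moves by +2.1 kcal/mol from the gas phase to the conductor-like model of toluene, the cyclopentyl member's by +2.0 kcal/mol: the gap (the cyclopentyl member's barrier less the tert-butyl member's) goes from -2.2 kcal/mol to -2.3 kcal/mol and so moves by 0.1 kcal/mol.

With 562 pairs of 457 reactions of this class counted, a single barrier moves by a median of 1.6 kcal/mol, the gap of a pair by a median of 0.2 kcal/mol, signs left aside; eight of ten gaps keep within 0.5 kcal/mol; the order that is called in the gas phase, in 276 pairs, stands in the conductor-like model of toluene in 243, is turned round in none and is too close to call in 33; the count holds this pair too.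

If a further pair of this class is in question, carry the gap over from the gas phase to the conductor-like model of toluene unchanged and allow 0.5 kcal/mol, which covers eight cases of ten; a single barrier is another matter: its median move, 1.6 kcal/mol, is at least twice the gap's, 0.2 kcal/mol; none of these numbers says how accurate the continuum model is.

This pair's own move of the gap, 0.1 kcal/mol, lies within the 0.5 kcal/mol of eight in ten; the order of the two holds, with the cyclopentyl member the lower in the gas phase as in the conductor-like model of toluene.

How often such an estimate holds was counted on some computed cases of the class; for further cases it may hold less often.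

Oxidised sulfur needs a larger basis than def2-SVP. On the same geometries the more reliable ωB97M-V/def2-TZVP gives gas-phase barriers of 19.9 kcal/mol for the tert-butyl member and 17.2 kcal/mol for the cyclopentyl member.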